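`C[N-:4][N+:6]#[C:2]c1c(F)c(F)c(F)c(F)c1F.c1csc([CH:8]=[O:5])c1`

How does this pair of molecules close up into the product, and how high is the barrier on the way?

Begin with the ring of atoms in which the bonds change: C2, N6, N4, C8 and O5, five atoms in all. Here is the step as drawn: `C[N-:4][N+:6]#[C:2]c1c(F)c(F)c(F)c(F)c1F.c1csc([CH:8]=[O:5])c1>>C[N:4]1[N:6]=[C:2](c2c(F)c(F)c(F)c(F)c2F)[O:5][C@H:8]1c1cccs1`. As drawn, from left to right, this step is a 1,3-dipolar cycloaddition of a nitrile imine to a carbonyl group. Partner A is `C[N-:4][N+:6]#[C:2]c1c(F)c(F)c(F)c(F)c1F`, which bears C2, N4 and N6, and partner B is `[O:5]=[CH:8]c1cccs1`, which bears O5 and C8.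

Now read the drawing atom by atom. In partner A, C2 carries the pentafluorophenyl ring and is triply bonded to N6. N6 bears the formal positive charge, while N4 bears the formal negative charge and a methyl group. In partner B, C8 carries a hydrogen and the thiophene ring and is doubly bonded to O5. Two bonds form, C2-O5 and N4-C8, and they close the ring. In the drawn product, O5-C8 drops to a single bond and C2-N6 drops to a double bond. C8 ends up joined to O5, N4, the hydrogen and the thiophene ring.

That leaves several open questions. How long are the new bonds at the transition state? Does one of them run ahead of the other? Which partner gives electrons, and what does it cost to bend each partner into shape?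

The charges are IAO charges and the bond orders are of Wiberg's kind, in the IAO basis, at B3LYP-D3(BJ)/def2-SVP. The optimised transition state has lengths of 2.04 Å for C2-O5 and 2.20 Å for N4-C8 at the transition state. In the product, these bonds reach a C2-O5 distance of 1.38 Å at the product end of the path and an N4-C8 distance of 1.48 Å. Back at the transition state, the new bonds carry a bond order of 0.27 for C2-O5 at the transition state and a bond order of 0.29 for N4-C8. The bonds of the two partners there show a bond order of 2.01 for C2-N6 and a bond order of 1.53 for O5-C8. As for progress, C2-O5 has made 26% of its change in bond order, and N4-C8 has made 29% of its change in bond order. N4-C8 and C2-O5 are about equally far along at the transition state. Placing this point on the path, this is an early transition state, and along the path the bonds change in one stage.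

Now the flow of electrons. Partner A has given up 0.13 e of charge at the transition state, and partner B has taken up 0.13 e of charge at the transition state. On the orbital side, the gap from the HOMO of partner B to the LUMO of partner A at B3LYP-D3(BJ)/def2-SVP, 5.0 eV, is larger than the gap from the HOMO of partner A to the LUMO of partner B at B3LYP-D3(BJ)/def2-SVP, 4.4 eV.

Next come the energies. Energies are given in free energy (low modes after Grimme, 1 atm) at ωB97M-V/def2-TZVP//B3LYP-D3(BJ)/def2-SVP in the gas phase and a barrier is counted from the complex of the two partners, unless something else is named. Turning to the cost of bending the partners, the electronic distortion energy of partner B at B3LYP-D3(BJ)/def2-SVP in the gas phase, 4.9 kcal/mol, is smaller than that of partner A, 16.6 kcal/mol. Set against this cost is an electronic interaction energy of -20.5 kcal/mol between the two distorted partners at the transition state at B3LYP-D3(BJ)/def2-SVP in the gas phase.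

So how high is the pass? The step has a barrier of 11.6 kcal/mol in free energy (low modes after Grimme, 1 atm) above the complex of the two partners at ωB97M-V/def2-TZVP//B3LYP-D3(BJ)/def2-SVP in the gas phase. And where does it end? The path closes with a reaction energy that comes to -40.7 kcal/mol in free energy (low modes after Grimme, 1 atm) between the minima at the two ends of the path at ωB97M-V/def2-TZVP//B3LYP-D3(BJ)/def2-SVP in the gas phase.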